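The reaction as drawn is `Br[C:5]#[N+:2][O-:4].C/[N:6]=[CH:8]/CC(F)(F)F>>C[N:6]1[C:5](Br)=[N:2][O:4][C@@H:8]1CC(F)(F)F`.

As drawn, from left to right, this step is a 1,3-dipolar cycloaddition of a nitrile oxide to an imine.

Bromine sits directly on C5, the carbon of the nitrile oxide, and C5 is joined by a triple bond to N2, which carries the formal positive charge. N2 also holds O4, which carries the formal negative charge. In the imine, N6 bears a methyl group and is double-bonded to C8. C8 bears one hydrogen and a methylene, and that methylene stands between C8 and a trifluoromethyl group. Two new bonds link the partners. C5-N6 forms, joining the bromine-bearing carbon to the imine nitrogen. O4-C8 forms, joining the oxygen to the imine carbon. C5-N2 is drawn triple in the nitrile oxide and double in the product. N6-C8 drops to a single bond. The product as drawn carries no formal charges. The atoms N6, C5, N2, O4 and C8 make up its five-membered ring. C8 is a stereocentre in the product, drawn as a single configuration.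

The barriers told here are electronic energies, all at B3LYP-D3(BJ)/def2-SVP; barriers are heights above the separated molecules; nothing was optimised in a solvent model: the gas-phase geometries are kept, and the energy in such a model is computed on them as they are.

For this step a barrier of 4.6 kcal/mol in the gas phase stands beside one of 5.6 kcal/mol in a conductor-like polarizable continuum model of toluene; the shift with the change of medium is +1.0 kcal/mol.

With 73 steps of this class counted, the median shift of the barrier is +1.1 kcal/mol; eight of ten lie between +0.4 kcal/mol and +1.7 kcal/mol; this step is one of the counted; it lies within that span.

If a further step of this class is in question, to get the barrier in the conductor-like model of toluene, add 1.1 kcal/mol to the one in the gas phase; the margin that goes with the estimate is 0.7 kcal/mol (so far does the span reach from its median); the margin is as wide as the shift scatters in the class and says nothing of a model's accuracy; with 0.7 kcal/mol of margin on 1.1 kcal/mol, eight cases of ten share the sign of the shift, while its size runs from +0.4 kcal/mol to +1.7 kcal/mol.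

On the present step 4.6 kcal/mol plus 1.1 kcal/mol comes out at 5.7 kcal/mol; the barrier computed in the conductor-like model of toluene is 5.6 kcal/mol; the two lie 0.1 kcal/mol apart, inside the margin; with nothing added the gap would be 1.0 kcal/mol.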